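`c1coc(-[c:10]2[c:1]([O:5][CH2:7][CH:9]=[CH2:4])cc[cH:8][cH:3]2)n1`

Study notes: an allyl ether on a ring with an oxazole next door. C1 of the benzene ring carries the ether oxygen O5, and O5 carries the allyl chain: C7 bound to oxygen, then C9, then the terminal alkene carbon C4. The ring carbon beside C1 is C10, and C10 carries the oxazole ring through that ring's carbon between oxygen and nitrogen. C10 bears no hydrogen. C3, the other ring neighbour of C10, bears one.

Drawn in full: `c1coc(-[c:10]2[c:1]([O:5][CH2:7][CH:9]=[CH2:4])cc[cH:8][cH:3]2)n1>>C1=C[CH:8]=[CH:3][C@@:10](c2ncco2)([CH2:4][CH:9]=[CH2:7])[C:1]1=[O:5]`.

The step drawn here, read from left to right, is a Claisen-type [3,3]-sigmatropic rearrangement of an allyl vinyl or allyl aryl ether, sulfide or amine.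

Reading the two sides against each other, C10-C4 forms and O5-C7 breaks. C1-O5 rises to a double bond, so C1 ends up a carbonyl carbon. C7-C9 rises to a double bond and C9-C4 drops to a single bond, so the alkene sits at the other end of the allyl chain. In the drawn product C10 has four carbon neighbours: C1, C3, C4 and the oxazole carbon. The ring there shows two carbon-carbon double bonds, and C3 and C8 share one of them.

A term for later: the bond orders are of Wiberg's kind, in the IAO basis.

The forecaster reasoned that attacking a ring carbon would disturb the whole ring, so it expected a climb above that of open-chain allyl vinyl ethers. It expected a barrier above that of a plain allyl phenyl ether because the substituted C10 would block the return to a phenol, a mistaken reason, since that return is a separate, later step and does not affect the barrier of this one. The forecaster reasoned that bonding to a ring carbon would be costly and that the aryloxy part would leave readily, so O5-C7 should break ahead of C10-C4 forming. The forecaster pictured a transition state roughly midway between the two ends, with the carbon-oxygen bond stretched and the ring partly intact. The forecaster concluded that the path would run in one concerted stage through one transition state, with no hidden intermediate.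

Before any energy, the convention: unless the sentence names something else, read every energy as electronic energy at B3LYP-D3(BJ)/def2-SVP in the gas phase and every barrier as measured from the minimum at the reactant end of the path.

Take the pair C10-C4 and O5-C7: the point at 4% of the stretch of the path in which the bonds change has an electronic energy at B3LYP-D3(BJ)/def2-SVP in the gas phase of 11.7 kcal/mol above the minimum at the reactant end of the path, with 2.65 Å for C10-C4 (bond order 0.04), 1.56 Å for O5-C7 (0.83).

Where does the transition state lie? The blind forecast that the transition state would be central holds: early or late is judged here by the bond orders: on average the two forming and breaking bonds have come 57% of their way at the transition state (early under 40%, late over 60%), which makes it central; the place on the way, in per cent of the stretch, is a second measure. 55% of the stretch of the path in which the bonds change lies before the transition state.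

Do the two bonds change together or one after the other? The blind forecast that O5-C7 would change before C10-C4 along the path holds: along the path C10-C4 lags behind O5-C7. O5-C7 reaches half of its change at 33% of the stretch of the path in which the bonds change. C10-C4 reaches half of its change at 65% of that stretch. The blind forecast that the path would run in one stage holds: along the path the bonds change in one stage.

How high is the saddle point? The calculation gives a barrier of 38.2 kcal/mol above the minimum at the reactant end of the path, in electronic energy at ωB97M-V/def2-TZVP//B3LYP-D3(BJ)/def2-SVP in the gas phase. For the path itself the climb comes out as a barrier of 32.5 kcal/mol above the minimum at the reactant end of the path, in electronic energy at B3LYP-D3(BJ)/def2-SVP in the gas phase. The blind forecast of 31.0 kcal/mol for the barrier in electronic energy above the minimum at the reactant end of the path at B3LYP-D3(BJ)/def2-SVP in the gas phase was 1.5 kcal/mol too low, which counts as a hit.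

Now C10-C4 and O5-C7 once more: the point at 98% of the stretch of the path in which the bonds change has an electronic energy at B3LYP-D3(BJ)/def2-SVP in the gas phase of 21.5 kcal/mol above the minimum at the reactant end of the path, with 1.65 Å for C10-C4 (bond order 0.84), 2.64 Å for O5-C7 (0.03).

At 98% of that stretch the path is not yet at its end: the energy there lies 5.3 kcal/mol above the minimum at the product end of the path. The step has a reaction energy that comes to 16.2 kcal/mol between the minima at the two ends of the path, in electronic energy at B3LYP-D3(BJ)/def2-SVP in the gas phase.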